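Problem. Acrylamide and one molecule of water are taken through the single step `C=[CH:8][C:3](N)=[O:1].[OH2:7]>>C=[C:8]([OH:7])[CH:3](N)[OH:1]`. How high is the barrier, and at the transition state which is further along, C3-H8 or C8-O7? What follows is electronic energy at ωB97M-V/def2-TZVP on geometries from B3LYP-D3(BJ)/def2-SVP in the gas phase wherever nothing else is named, with each barrier counted from the separated molecules.

Solution. Start with who carries what: partner A is `C=[CH:8][C:3](N)=[O:1]`, which bears O1, C3, H8 and C8, and partner B is `[OH2:7]`, which bears H7 and O7. Reading the drawn structures, H8 moves from C8 to its neighbour C3, the water oxygen O7 binds to C8, and the water hydrogen H7 goes over to O1. Three bonds form and two break, and the reacting atoms close a ring of six atoms at the transition state.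

The forecaster reasoned that a hydrogen shift between neighbouring carbons needs the hydrogen to bridge both of them. It reasoned that the carbon being left would turn electron poor, and that the amino group would give the migration no help. The water oxygen was thought to attack the less electrophilic alkene carbon, while the proton hand-over would pass through a tight arrangement. With several bonds changing at once the forecaster expected a very costly step. For H8 it pictured an almost symmetric bridge that would lie slightly closer to the carbon being left, because the arriving oxygen should push the shift along only late on.

For the height of the climb, the computed result is a 94.4 kcal/mol barrier in electronic energy above the separated molecules at ωB97M-V/def2-TZVP//B3LYP-D3(BJ)/def2-SVP in the gas phase. The blind forecast of 68.0 kcal/mol for the barrier in electronic energy above the separated molecules at ωB97M-V/def2-TZVP//B3LYP-D3(BJ)/def2-SVP in the gas phase came out 26.4 kcal/mol too low.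

Now the position of H8. The optimised saddle point has a C3-H8 distance of 1.22 Å at the transition state and a C8-H8 distance of 1.70 Å. On the new bond to carbon, the forecast of 1.40 Å for C3-H8 came out 0.18 Å too long. The forecast of 1.30 Å for C8-H8 came out 0.40 Å too short.

Next, how far each bond has come; charges are IAO charges and bond orders are Wiberg bond orders in the IAO basis, at B3LYP-D3(BJ)/def2-SVP. For the hydrogen, C3-H8 has made 66% of its change in bond order at the transition state. For the oxygen, C8-O7 has made 22% of its change in bond order. The cost of reshaping the two molecules is split unevenly: the electronic distortion energy of partner B at B3LYP-D3(BJ)/def2-SVP in the gas phase, 1.6 kcal/mol, is smaller than that of partner A, 111.5 kcal/mol.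

Answer: a barrier of 94.4 kcal/mol in electronic energy above the separated molecules at ωB97M-V/def2-TZVP//B3LYP-D3(BJ)/def2-SVP in the gas phase; C3-H8 further along than C8-O7 at the transition state.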